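On seeing `O=c1o[cH:2][cH:6][cH:1][cH:4]1.C[N:8](C)/[CH:3]=[CH:10]/C=O>>C[N:8](C)[C@H:3]1[C@H:4]2C(=O)O[C@H:2]([CH:6]=[CH:1]2)[C@@H:10]1C=O`, the forecaster thought that the dimethylamino group on C3 would donate into the double bond and that the aldehyde on C10 would withdraw. The step drawn here, read from left to right, is a Diels-Alder reaction of a 2-pyrone with an alkene. Partner A is `O=c1[cH:4][cH:1][cH:6][cH:2]o1`, which bears C1, C2, C4 and C6, and partner B is `C[N:8](C)/[CH:3]=[CH:10]/C=O`, which bears C3, N8 and C10.

Now read the drawing with me. Two bonds form, C4-C3 and C2-C10. You will notice that C2 sits next to the ring oxygen of partner A, while C4 sits next to the carbonyl carbon. C3 carries the nitrogen N8, and C10 carries the aldehyde.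

Which end of partner B should go for which end of partner A? The forecaster reasoned that C10 would be the nucleophilic end of partner B. It thought that C2 would be the most electrophilic carbon of partner A. That match should make C2-C10 the leading bond. The forecaster expected C2-C10 to be well advanced at the transition state and C4-C3 to be still long. What about the height of the climb? The forecaster thought that charge passing from partner B into partner A should ease the barrier, and that the aldehyde and the ring's lost stabilization should work against that ease. And the overall look? The forecaster concluded that the transition state would be neither early nor late, so it should count as central.

Now you leave the forecaster's desk and open the calculation. How long is each new contact at the saddle point? The optimised structure shows C2-C10 measuring 1.80 Å at the transition state. The forecast of 2.05 Å for C2-C10 was 0.25 Å too long. Now the other contact: the same structure has C4-C3 measuring 2.73 Å. The forecast of 2.55 Å for C4-C3 was 0.18 Å too short. Follow both contacts to the product and you reach C2-C10 measuring 1.55 Å at the product end of the path and C4-C3 measuring 1.59 Å.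

How far have the two forming bonds come? Before you answer, one convention: the bond orders are of Wiberg's kind, in the IAO basis and the charges are IAO charges. You find a C2-C10 bond order of 0.66 at the transition state beside a C4-C3 bond order of 0.17. Expressed as progress, C2-C10 stands at 69% of its change in bond order, and C4-C3 stands at 18% of its change in bond order. For the pair, the two forming bonds have made 44% of their change in bond order on average. The blind forecast that the transition state would be central holds: the transition state is central. The path has a single stage, and the saddle point carries a single imaginary frequency of 289i cm-1. In that mode, C2-C10 makes up 74% of the stretching of the two forming bonds in the imaginary mode, and C4-C3 makes up 26% of the stretching of the two forming bonds in the imaginary mode. As for the sequence, along the path C4-C3 lags behind C2-C10. The calculation assigns a synchronicity of 0.41 at the transition state.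

What about the bonds around the new contacts? In the product as drawn, C1-C6 is a double bond and C3-C10 is a single bond. Within partner A you see a C1-C6 bond order of 1.56 at the transition state, a C4-C1 bond order of 1.34 and a C6-C2 bond order of 1.15. Partner B shows a C3-C10 bond order of 1.17 and an N8-C3 bond order of 1.41.

Energy comes next, and you need its convention: barriers are counted from the complex of the two partners; unless something else is named they are given in electronic energy, in the gas phase, at B3LYP-D3(BJ)/def2-SVP. What does it cost to distort each partner into its shape at the saddle point? The electronic distortion energy of partner A at B3LYP-D3(BJ)/def2-SVP in the gas phase, 32.3 kcal/mol, is larger than that of partner B, 15.0 kcal/mol. For the step as a whole you get a reaction energy in electronic energy between the minima at the two ends of the path at B3LYP-D3(BJ)/def2-SVP in the gas phase that comes to 6.3 kcal/mol. And the climb itself, how high is it? The calculation gives a barrier of 27.8 kcal/mol in electronic energy above the complex of the two partners at B3LYP-D3(BJ)/def2-SVP in the gas phase. The blind forecast of 15.0 kcal/mol for the barrier in electronic energy above the complex of the two partners at B3LYP-D3(BJ)/def2-SVP in the gas phase was 12.8 kcal/mol too low. This step's reaction energy is better taken from ωB97M-V/def2-TZVP, which on the same geometries gives -4.3 kcal/mol. Whether the step is uphill or downhill therefore depends on the level.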